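Which bonds are new when this azide meets this alkyne, and what is each molecule on the two sides of the step?

Begin with the groups that sit at the reacting atoms in `C=C[N:2]=[N+:4]=[N-:8].CC(=O)N(C)C[C:7]#[CH:1]>>C=C[n:2]1[n:4][n:8][cH:1][c:7]1CN(C)C(C)=O`. As drawn, from left to right, this step is a 1,3-dipolar cycloaddition of an azide to an alkyne.

The left side holds two molecules. `C=C[N:2]=[N+:4]=[N-:8]` is an azide: a chain of three nitrogens, N2, N4 and N8, with a vinyl group on N2, a formal positive charge on N4, and a formal negative charge on N8, which carries no further group. `[CH:1]#[C:7]CN(C)C(C)=O` is a terminal alkyne: C1 bears a hydrogen, and C7 bears a methylene group whose other bond runs to an amide nitrogen that also carries a methyl group and an acetyl group.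

The right side holds one molecule, `C=C[n:2]1[n:4][n:8][cH:1][c:7]1CN(C)C(C)=O`, a triazole whose ring runs N2, N4, N8, C1, C7 and back to N2. It carries no formal charges. Two bonds are new on the product side: N2-C7 and N8-C1. No bond breaks outright. Between C7 and C1, the triple bond of the alkyne gives way to a ring bond of the triazole. The new N2-C7 bond places the vinyl group and the methylene group on adjacent ring atoms.

One set of geometries, optimised at B3LYP-D3(BJ)/def2-SVP, serves both levels; electronic energies in the gas phase are used throughout; a reaction energy is the difference between the separate, relaxed molecules of the two sides. The reaction energy of this step is -76.0 kcal/mol at B3LYP-D3(BJ)/def2-SVP, -67.7 kcal/mol at B3LYP-D3(BJ)/def2-TZVP; the shift is +8.3 kcal/mol. For this class (427 counted steps), the same change of level shifts the reaction energy by +8.2 kcal/mol in the median, by +7.1 kcal/mol to +9.3 kcal/mol in eight of ten; among those counted, this step lies inside that span. For a further step in this class, the class's rule gives that step's reaction energy at B3LYP-D3(BJ)/def2-TZVP as the one at B3LYP-D3(BJ)/def2-SVP plus 8.2 kcal/mol; 1.1 kcal/mol is the margin, that span's farthest reach from its median; the margin tells how well the one level can stand in for the other in this class, not how accurate either is. For this step the rule yields -76.0 kcal/mol plus 8.2 kcal/mol, that is -67.8 kcal/mol; the value computed at B3LYP-D3(BJ)/def2-TZVP is -67.7 kcal/mol, a gap of 0.1 kcal/mol, inside the margin.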